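Student: In `[CH:4]#[N+:9][CH2-:1].C[C:8]#[C:7]C1OCCO1>>C[C:8]1=[C:7](C2OCCO2)[CH:4]=[N:9][CH2:1]1`, what exactly do people mean by "the barrier"?

Tutor: Start with the bonds. C4-C7 and C1-C8 are the two bonds that form, and no bond breaks as drawn. Now read the left side. The small partner is a chain of three heavy atoms, C4, N9 and C1, with the plus charge on N9 and the minus charge on C1. In the other molecule C7-C8 is a triple bond, with a methyl group on C8 and a ring holding two oxygen atoms on C7. The two ends of the chain, C4 and C1, meet the two carbons of that triple bond, C7 and C8. On the right, C7-C8 stands as a double bond, and C4-N9 has also dropped from a triple to a double bond. The product holds a five-membered ring with one nitrogen atom, and it carries no formal charges.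

The step drawn here, read from left to right, is a 1,3-dipolar cycloaddition of a nitrile ylide to an alkyne.

Now to your question. A saddle point is one structure, and yet several numbers can be quoted as its barrier, all of them correct. How high is the climb from the complex of the two partners? And what becomes of that height when the same structures go to other levels?

Every number needs its terms named. Throughout, the level is ωB97M-V/def2-TZVP//B3LYP-D3(BJ)/def2-SVP in the gas phase and the energies are given in electronic energy, unless something else is named; a barrier is counted from the complex of the two partners. On those terms the step faces a barrier in electronic energy above the complex of the two partners at ωB97M-V/def2-TZVP//B3LYP-D3(BJ)/def2-SVP in the gas phase that comes to 12.5 kcal/mol.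

That is one correct answer, with its level attached. Now leave the atoms where they are and change only the method behind the energy. Keeping the structures of the saddle point and of the minima on both sides as B3LYP-D3(BJ)/def2-SVP gave them, the barrier in electronic energy above the complex of the two partners in the gas phase is 11.6 kcal/mol at B3LYP-D3(BJ)/def2-SVP, 12.7 kcal/mol at M06-2X/def2-TZVP, 13.2 kcal/mol at ωB97X-D/def2-SVP, 13.9 kcal/mol at ωB97X-D/def2-TZVP and 12.5 kcal/mol at ωB97M-V/def2-TZVP. Each of those figures belongs to the same saddle point, and each one needs its level named beside it.

You can also quote the same thing as a shift from the level that supplied the structures. Set against B3LYP-D3(BJ)/def2-SVP, ωB97X-D/def2-SVP//B3LYP-D3(BJ)/def2-SVP raises the barrier, counted from the complex of the two partners, by 1.6 kcal/mol, both in electronic energy in the gas phase. Likewise, set against B3LYP-D3(BJ)/def2-SVP, ωB97X-D/def2-TZVP//B3LYP-D3(BJ)/def2-SVP raises the barrier, counted from the complex of the two partners, by 2.3 kcal/mol, both in electronic energy in the gas phase.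

Last, where does the step lead? The path closes with a reaction energy of -88.2 kcal/mol in electronic energy between the minima at the two ends of the path at B3LYP-D3(BJ)/def2-SVP in the gas phase. The calculation also finds a reaction energy of -92.4 kcal/mol in electronic energy between the minima at the two ends of the path at ωB97M-V/def2-TZVP//B3LYP-D3(BJ)/def2-SVP in the gas phase.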